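Start from the groups around the reacting atoms in `c1cc(-[c:10]2[cH:6][cH:12][c:8]([O:13][CH2:7][CH:11]=[CH2:2])[cH:9][cH:4]2)co1>>c1cc([C:10]2=[CH:6][C@@H:12]([CH2:2][CH:11]=[CH2:7])[C:8](=[O:13])[CH:9]=[CH:4]2)co1`. O13 sits on ring carbon C8 and carries the allyl chain: C7 is the methylene end bonded to O13, C11 is the middle carbon, and C2 is the terminal carbon of the double bond. C12 is a ring carbon with one hydrogen, right next to C8. C6 stands beside C12, and C10, across the ring from C8, carries the furan ring. C9 and C4 are the ring carbons on the other side.

Comparing the two sides of the arrow: C12-C2 forms and O13-C7 breaks. C8-O13 rises to a double bond, C7-C11 rises to a double bond, and C11-C2 drops to a single bond. In the six-membered ring, C12-C8 and C12-C6 drop to single bonds, while C6-C10 and C4-C9 rise to double bonds. C12 keeps its hydrogen and now bears the allyl chain through C2, with C7 as the new terminal carbon. C8 ends as a ketone carbon.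

As drawn, from left to right, this step is a Claisen-type [3,3]-sigmatropic rearrangement of an allyl vinyl or allyl aryl ether, sulfide or amine.

The saddle point and the minima on both sides were optimised at B3LYP-D3(BJ)/def2-SVP in the gas phase, and every other level here is a single point on those geometries. At the saddle point, C12, C8, O13, C7, C11 and C2 form a six-membered chair ring. How high is the barrier at each level? Which way does each shift go, and by how much? And what happens to the reaction energy?

Unless something else is named, an energy here is an electronic energy at B3LYP-D3(BJ)/def2-SVP in the gas phase and a barrier is counted from the reactant at its lowest located minimum.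

Start with the dispersion term: at B3LYP-D3(BJ)/def2-SVP, in electronic energy, the D3(BJ) dispersion term lowers the barrier, counted from the reactant at its lowest located minimum, by 3.3 kcal/mol. With the basis set swapped and the dispersion term kept, in electronic energy in the gas phase, the change from B3LYP-D3(BJ)/def2-SVP to B3LYP-D3(BJ)/6-31G(d)//B3LYP-D3(BJ)/def2-SVP lowers the barrier, counted from the reactant at its lowest located minimum, by 2.0 kcal/mol. With another functional and another basis set at once, in electronic energy in the gas phase, the change from B3LYP-D3(BJ)/def2-SVP to M06-2X/def2-TZVP//B3LYP-D3(BJ)/def2-SVP raises the barrier, counted from the reactant at its lowest located minimum, by 7.4 kcal/mol. The remaining level also brings a new functional and a new basis set, and in electronic energy in the gas phase, the change from B3LYP-D3(BJ)/def2-SVP to ωB97X-D/6-311+G(d,p)//B3LYP-D3(BJ)/def2-SVP raises the barrier, counted from the reactant at its lowest located minimum, by 4.4 kcal/mol.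

As for the barriers themselves, the barrier in electronic energy above the reactant at its lowest located minimum in the gas phase, always with the saddle point and the minima on both sides as optimised at B3LYP-D3(BJ)/def2-SVP, comes to 34.5 kcal/mol at B3LYP-D3(BJ)/def2-SVP, 37.8 kcal/mol at B3LYP/def2-SVP, 32.5 kcal/mol at B3LYP-D3(BJ)/6-31G(d), 41.9 kcal/mol at M06-2X/def2-TZVP and 38.9 kcal/mol at ωB97X-D/6-311+G(d,p).

Now the reaction energies, with the levels in the same order. The step carries a 10.4 kcal/mol reaction energy at B3LYP-D3(BJ)/def2-SVP in the gas phase, in electronic energy, between the reactant and the product, each at its lowest located minimum. Beside it stands an 11.0 kcal/mol reaction energy at B3LYP/def2-SVP//B3LYP-D3(BJ)/def2-SVP in the gas phase, in electronic energy, between the reactant and the product, each at its lowest located minimum. Then comes a 9.7 kcal/mol reaction energy at B3LYP-D3(BJ)/6-31G(d)//B3LYP-D3(BJ)/def2-SVP in the gas phase, in electronic energy, between the reactant and the product, each at its lowest located minimum. Next is a 12.4 kcal/mol reaction energy at M06-2X/def2-TZVP//B3LYP-D3(BJ)/def2-SVP in the gas phase, in electronic energy, between the reactant and the product, each at its lowest located minimum. That leaves a 7.1 kcal/mol reaction energy at ωB97X-D/6-311+G(d,p)//B3LYP-D3(BJ)/def2-SVP in the gas phase, in electronic energy, between the reactant and the product, each at its lowest located minimum.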